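I read the drawn structures before anything else. The reactant `O=[C:2]1N[CH:3]=[C:9](O)C[C:1]1=O` is one ring of six atoms. C2 is a carbonyl carbon bonded to the ring nitrogen. C1 is a carbonyl carbon too, bonded to C2 on one side and to the methylene carbon on the other. C3 carries one hydrogen and is bonded to the nitrogen. C9 carries the hydroxyl group and is bonded to the methylene carbon. C3 and C9 share the double bond.

Now the product, `O=[C:2]1N[CH:3]1[C:9]1(O)C[C:1]1=O`. I see two rings of three atoms. One holds C2, the nitrogen and C3. The other holds C9, the methylene carbon and C1. So I commit to the list. C2-C3 forms. C1-C9 forms. C2-C1 breaks. C9-C3 drops to a single bond and is what holds the two small rings to each other. The four reacting atoms make a ring of four atoms at the saddle point.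

What would one guess from the structures alone? The forecaster reasoned that two small rings, each with a carbonyl group, replace a comfortable conjugated ring, so the product should lie high. It reasoned that the four-centre arrangement is geometrically awkward, so the barrier should stand above that energy gap. The forecaster judged the C2-C1 bond to be weakened by its two acyl neighbours, so it expected that bond to be largely broken at the saddle point. The forecaster thought that the nitrogen lone pair feeds C3, so the C2-C3 bond should be partly made there, though that premise is probably mistaken, as an enamide nitrogen feeds the far alkene carbon, C9. It expected the breaking bond to have changed more in bond order than the forming C2-C3 bond.

Now the geometry. How long are the three bonds at the saddle point? The calculation gives C2-C3 at 1.79 Å and C1-C9 at 1.67 Å and C2-C1 at 2.25 Å at the transition state. On the breaking bond, the forecast of 2.25 Å for C2-C1 came out exactly right, which counts as a hit. On the forming bond at the nitrogen side, the forecast of 2.05 Å for C2-C3 came out 0.26 Å too long.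

Lengths are one thing. I also want each bond's share of its change. For that I need a convention: bond orders are Wiberg bond orders in the IAO basis and charges are IAO charges, at B3LYP-D3(BJ)/def2-SVP on the data set's geometries. The calculation gives C2-C1 with a bond order of 0.22 at the transition state, and C2-C1 has made 77% of its change in bond order. For the two new bonds, C2-C3 has made 51% of its change in bond order, and C1-C9 has made 62% of its change in bond order. On which bond is further along: the blind forecast that C2-C1 would be further along than C2-C3 at the transition state holds: at the transition state, C2-C3 is less advanced than C2-C1. The same question for the other new bond: at the transition state, C1-C9 is less advanced than C2-C1. And the former double bond? The calculation gives C9-C3 with a bond order of 1.12 at the transition state. Where does the saddle point stand overall? On average, the three forming and breaking bonds have made 63% of their change in bond order on average, and the saddle point is late.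

Only now the energies. The convention comes before any of them: energies are given in electronic energy at B3LYP-D3/TZVP in the gas phase, unless something else is named, and a barrier is counted from the reactant as the data set optimised it on its own. The energies are the RGD1 data set's own, at B3LYP-D3/TZVP; the set assigned the saddle point to this reaction with a trained classifier and reports no path followed from it at a DFT level; bond orders and charges are ours, at B3LYP-D3(BJ)/def2-SVP on the data set's geometries. How high is the climb? The calculation gives a barrier of 112.1 kcal/mol in electronic energy at B3LYP-D3/TZVP in the gas phase (above the reactant as the data set optimised it on its own). On that number, the blind forecast of 78.0 kcal/mol for the barrier in electronic energy at B3LYP-D3/TZVP in the gas phase (above the reactant as the data set optimised it on its own) came out 34.1 kcal/mol too low. How do the two sides compare? The calculation gives a reaction energy of 70.4 kcal/mol in electronic energy at B3LYP-D3/TZVP in the gas phase (between the molecules of the two sides, each as the data set optimised it on its own). That leaves the way back, for which the calculation gives a 41.7 kcal/mol reverse barrier in electronic energy at B3LYP-D3/TZVP in the gas phase (above the product as the data set optimised it on its own).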